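The question: for the step `COC(=O)c1ccc(-c2ccc[c:4]([N+:1]#[C-:2])c2)cc1>>COC(=O)c1ccc(-c2ccc[c:4]([C:2]#[N:1])c2)cc1`, which bonds change, what does the transition state look like, and how high is the barrier?

C4 is a ring carbon that carries the isocyano group through N1. N1 is triply bonded to the terminal atom C2, with a formal plus charge on N1 and a formal minus charge on C2. The two ring carbons next to C4 carry no further group. A second ring stands meta to C4, and that ring bears a methyl ester group para to the bond between the rings. The step drawn here, read from left to right, is a rearrangement of an isocyanide to a nitrile. One bond forms and one breaks: C4-C2 forms and C4-N1 breaks, while N1 and C2 stay joined to each other in both structures as drawn.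

From these structures one would expect the ester group to matter little, since it would sit too remote from C4. The forecaster pictured a bridged transition state with C4 spanning N1 and C2. The forecaster expected the ring's pi system to help that bridged structure, and it reasoned that the barrier should come out somewhat lower than for an alkyl group on nitrogen. The forecaster expected C4-N1 to be stretched beyond a normal single bond at the saddle point. C4-C2 should still be long there, in the forecaster's view. The forecaster reasoned that bond breaking should lead in such a migration, and it concluded that C4-N1 would be further along than C4-C2.

How long are the two bonds at the saddle point? The optimised structure has 1.64 Å for C4-C2 and 1.78 Å for C4-N1 at the transition state. For the forming bond, the forecast of 1.85 Å for C4-C2 is 0.21 Å longer than the calculated value. The forecast of 1.80 Å for C4-N1 is 0.02 Å longer than the calculated value and counts as a hit. The ends of the path give the scale, with C4-N1 measuring 1.38 Å at the reactant end of the path and C4-C2 measuring 1.44 Å at the product end of the path.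

How far has each bond changed? Here the bond orders are of Wiberg's kind, in the IAO basis and the charges are IAO charges, at B3LYP-D3(BJ)/def2-SVP. The saddle point has a C4-C2 bond order of 0.68 at the transition state and a C4-N1 bond order of 0.45. C4-C2 has made 62% of its change in bond order, and C4-N1 has made 59% of its change in bond order. The blind forecast that C4-N1 would be further along than C4-C2 at the transition state stays open: the calculation does not settle it. Taking the two bonds as a pair, on average the two forming and breaking bonds stand at 60% of their change in bond order at the transition state. The saddle point is late, and along the path the bonds change in one stage.

What do the charges on the atoms at the bridge do? The calculation sets C4 with a charge of 0.09 e at the reactant end of the path beside C4 with a charge of 0.10 e at the transition state. For nitrogen, it sets N1 with a charge of -0.10 e at the reactant end of the path beside N1 with a charge of -0.17 e at the transition state.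

That leaves the height of the climb. In what comes next, barriers are counted from the reactant at its lowest located minimum; unless something else is named they are given in free energy (low modes after Grimme, 1 atm), in the gas phase, at ωB97M-V/def2-TZVP//B3LYP-D3(BJ)/def2-SVP. The calculation arrives at a barrier in free energy (low modes after Grimme, 1 atm) above the reactant at its lowest located minimum at ωB97M-V/def2-TZVP//B3LYP-D3(BJ)/def2-SVP in the gas phase that comes to 35.7 kcal/mol. The blind forecast of 38.0 kcal/mol for the barrier in free energy (low modes after Grimme, 1 atm) above the reactant at its lowest located minimum at ωB97M-V/def2-TZVP//B3LYP-D3(BJ)/def2-SVP in the gas phase lies 2.3 kcal/mol over the calculated value.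

Where does the step end? For the nitrile `COC(=O)c1ccc(-c2cccc(C#N)c2)cc1`, the computed path closes with a reaction energy of -19.2 kcal/mol in free energy (low modes after Grimme, 1 atm) between the separate, relaxed molecules of the two sides at ωB97M-V/def2-TZVP//B3LYP-D3(BJ)/def2-SVP in the gas phase.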